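Look first at what sits on the reacting atoms. The first molecule, `CC[C:1]#[N+:8][N-:9]C`, has an ethyl group on C1, a methyl group on N9, and N8 between them, with a formal positive charge on N8 and a formal negative charge on N9. The other molecule, `CCO[C:3](C)=[CH2:5]`, carries a double bond between C3 and C5. C3 bears a methyl group and an ethoxy group, while C5 is a bare methylene end.

What has to be known is which end meets which. Each end of the first molecule can bond to either carbon of that double bond, and the two choices make two paths. On the substituted carbon at carbon path, `CC[C:1]#[N+:8][N-:9]C.CCO[C:3](C)=[CH2:5]>>CCO[C@:3]1(C)[C:1](CC)=[N:8][N:9](C)[CH2:5]1`, C1-C3 and N9-C5 form. On the substituted carbon at nitrogen path, `CC[C:1]#[N+:8][N-:9]C.CCO[C:3](C)=[CH2:5]>>CCO[C@:3]1(C)[N:9](C)[N:8]=[C:1](CC)[CH2:5]1`, C1-C5 and N9-C3 form. Each path closes a ring of five atoms, and in each C3-C5 drops to a single bond and C1-N8 drops from a triple to a double bond. The two products differ in where the ethoxy-bearing carbon stands: beside C1 or beside N9.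

Can the structures alone say which pairing has the lower barrier? The forecaster reasoned that C1 would be the electrophilic end of the first molecule and N9 its nucleophilic end. It reasoned that the ethoxy oxygen would push electron density onto C5 and that C3 would be the electron-poorer carbon. The forecaster judged that C1 with C5 and N9 with C3 would be the matched pairing. To the forecaster, the rival pairing would be a mismatch at both ends. The forecaster expected that the substituted carbon at nitrogen path would have the lower barrier. A size for the gap between the two barriers was guessed too.

Energies are given in electronic energy at ωB97M-V/def2-TZVP//B3LYP-D3(BJ)/def2-SVP in the gas phase and a barrier is counted from the separated molecules, unless something else is named. Concerning the order of the barriers, the blind forecast that the substituted carbon at nitrogen path would have the lower barrier holds: the barrier in electronic energy above the separated molecules at ωB97M-V/def2-TZVP//B3LYP-D3(BJ)/def2-SVP in the gas phase on the substituted carbon at carbon path, 11.8 kcal/mol, is higher than that on the substituted carbon at nitrogen path, 8.3 kcal/mol. The blind forecast of 4.0 kcal/mol for the gap by which the substituted carbon at nitrogen path would lie below the other, both barriers taken in electronic energy above the separated molecules at ωB97M-V/def2-TZVP//B3LYP-D3(BJ)/def2-SVP in the gas phase, came out 0.5 kcal/mol too large, which counts as a hit.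

What does that gap come to as a number? The barrier in electronic energy above the separated molecules at ωB97M-V/def2-TZVP//B3LYP-D3(BJ)/def2-SVP in the gas phase of the substituted carbon at nitrogen path lies 3.5 kcal/mol below that of the substituted carbon at carbon path. The substituted carbon at nitrogen path is favoured over the substituted carbon at carbon path, of the paths computed.

Barriers alone leave open what the two saddle points look like. Lengths come first, and then bond orders, for which bond orders are Wiberg bond orders in the IAO basis, at B3LYP-D3(BJ)/def2-SVP.

Take the saddle point where C3 meets C1. How long are its two new contacts? The optimised structure has lengths of 2.25 Å for C1-C3 and 2.37 Å for N9-C5 at the transition state of the substituted carbon at carbon path. How far have those bonds come? C1-C3 has made 29% of its change in bond order, and N9-C5 has made 26% of its change in bond order.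

Now the saddle point where C3 meets N9. The calculation finds lengths of 2.27 Å for C1-C5 and 2.59 Å for N9-C3 at the transition state of the substituted carbon at nitrogen path. The same question applies to these bonds. C1-C5 has made 26% of its change in bond order, and N9-C3 has made 14% of its change in bond order.

Where do the two saddle points sit along their paths? The transition state is early in both paths.

And what of the two products? The reaction energy in electronic energy between the separate, relaxed molecules of the two sides at ωB97M-V/def2-TZVP//B3LYP-D3(BJ)/def2-SVP in the gas phase on the substituted carbon at nitrogen path, -68.5 kcal/mol, is lower than that on the substituted carbon at carbon path, -64.1 kcal/mol.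

One question remains: what does the level used for the geometries give for the same two barriers? The barrier in electronic energy above the separated molecules at B3LYP-D3(BJ)/def2-SVP in the gas phase on the substituted carbon at nitrogen path, 3.9 kcal/mol, is lower than that on the substituted carbon at carbon path, 6.7 kcal/mol.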